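How high is the barrier here? Turn to the drawing first. `c1nc(n(c1[N+](=O)[O-])CCS(=O)([N:7]1[CH2:6][CH2:2][CH:1]([CH2:4][CH2:5]1)[N:3](C)C)=O)C` The moving part is the ring itself, C5-C4-C1-C2-C6-N7, closed by the bond from N7 back to C5. What happens here is a piperidine ring leaving its chair. A dimethylamino group hangs on C1, and N7 carries a sulfonyl group whose carbon chain leads to a nitroimidazole ring bearing a methyl group. In the chair, N3 on C1 is equatorial. Behind both geometries and energies stands OrbMol v2 (a neural network potential).

The forecaster began from the saturated carbocycle, taking its chair-leaving profile as the baseline and placing the cost mainly in ring bonds eclipsing as their torsions passed through zero, with some angle strain at the crest. The sulfonyl group on N7 was judged to draw on the nitrogen's lone pair and leave that centre fairly flattened, which softened the torsions about C5-N7 and C6-N7, and with no hydrogen on N7 to eclipse, both crest and twist-boat looked slightly cheaper than in the carbocycle. N7 could also adjust its pyramidality as the ring twisted, relieving further strain. The dimethylamino group on C1 was expected to pass from equatorial to a pseudo-equatorial, isoclinal seat in the twist-boat, adding little penalty, and its rotation could offset gauche contacts with the hydrogens on C4 and C2. The sulfonyl arm with its nitroimidazole was seen as sitting far from C1 and simply following the motion, and any contact between ring hydrogens and sulfonyl oxygens seemed a minor gain in the gas phase. The forecaster therefore settled on a barrier a little below the carbocycle's and an endpoint a little under its twist-boat.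

Now for the calculation. The ring begins as a chair and finishes as a twist-boat. The total pucker of the ring goes from 0.56 Å in the chair to 0.55 Å at the top and to 0.77 Å in the twist-boat. The sum of the three bond angles at N7 moves from about 350° through 350° at the top to about 350°. Values are gas-phase electronic energy, counted from the starting form. The ring climbs over a barrier of 9.9 kcal/mol. One initial conformer underlies the barrier. The guess of 9.5 kcal/mol for the barrier ended up 0.4 kcal/mol too low. The step ends 5.4 kcal/mol above its start. The guess for the end minus the start, 4.6 kcal/mol, was 0.8 kcal/mol too low. The potential approximates ωB97M-V in def2-TZVPD. The same profile gives 4.5 kcal/mol for the reverse step. The inverted chair lies beyond this step and was left out.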